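Where on its path does the saddle point of the step `[CH3:9][OH:4].C/[N:8]=[CH:1]/C1OCCO1>>[CH2:9]=[O:4].C[NH:8][CH2:1]C1OCCO1` lie, and how does that place stand among the steps of its class?

H9-C1 and H4-N8 have to be made; H9-C9 and O4-H4 have to be broken. The step drawn here, read from left to right, is an uncatalysed transfer of two hydrogens from an alcohol to an imine.

The alcohol is methanol, `[CH3:9][OH:4]`: C9 carries O4 and three hydrogens, among them H9, and O4 carries H4. Besides each other, C9 and O4 carry only hydrogens. The imine is `C/[N:8]=[CH:1]/C1OCCO1`, in which N8 is joined to C1 by a double bond. N8 carries a methyl group as its other substituent. C1 carries one hydrogen and the attachment carbon of a dioxolane ring.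

The dioxolane is a five-membered ring of three carbon atoms and two oxygen atoms. Its attachment carbon lies between the two oxygens and carries one hydrogen. This ring appears unchanged in both the imine and the amine, and so does the methyl group.

Read from left to right, H9 leaves C9 and ends on C1, while H4 leaves O4 and ends on N8. One hydrogen thus passes from carbon to carbon, and the other passes from oxygen to nitrogen. Methanol gives up H4 and H9, and the imine takes up both in the same step.

On the alcohol side, C9 keeps its two remaining hydrogens and C9-O4 rises to a double bond, so the product is formaldehyde, `[CH2:9]=[O:4]`. On the imine side, C1-N8 drops to a single bond, and the product is the secondary amine `C[NH:8][CH2:1]C1OCCO1`. In this amine, C1 is a methylene carbon bearing the former H9 and the hydrogen it had in the imine, and it is joined to N8 and to the attachment carbon of the dioxolane. N8 carries the methyl group, C1 and the former H4. All four species are neutral as drawn, and none of them carries a formal charge.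

A bond's progress is the share made of its change in Wiberg bond order from end to end of the path; the energies, electronic, in the gas phase, at B3LYP-D3(BJ)/def2-SVP, count from the complex of the two partners. This step's barrier is 32.1 kcal/mol and its reaction energy +1.1 kcal/mol. The saddle point has H9-C1 at 1.51 Å (bond order 0.34), H4-N8 at 1.17 Å (bond order 0.57), H9-C9 at 1.29 Å (bond order 0.58) and O4-H4 at 1.32 Å (bond order 0.32). The 38 steps of its class, computed alike, have a median of 52% for how far the four forming and breaking bonds have come at the saddle point, and eight of ten lie between 49% and 56%; here it is 49% on the mean: this step lies at the lower edge of that span, within a point of its end. These steps split at their median reaction energy, +2.2 kcal/mol: the less uphill half has its saddle points at a median of 50%, the other half at 53%: in this class the bonds have come less far at the saddle points of the less uphill steps; this step is of the less uphill half. Three classes, computed alike and ordered by their median reaction energies, each with that median and, behind it, the median of how far the bonds have come at its saddle points: 83 steps of the kind an addition of a singlet carbene to an alkyne (a cyclopropene forms): -66.5 kcal/mol, 25%; 69 steps of the kind a ring closure of an alpha-diazoimine to a 1,2,3-triazole: -21.5 kcal/mol, 20%; this step's own class, 38 steps: +2.2 kcal/mol, 52%. In this step's class the bonds have come within 4 points of the class's median in eight of ten or more of the steps: so much to allow for on a next step of the class; less far the less uphill that next step is.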